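`Brc1cccc(CSC[C:2](c2c[nH]c3ccccc23)=[O:6])c1.[MnH:3]<-1<-2(<-[NH:8](CC[P:1]2(C)C)CC[P:4]1(C)C)(<-[C-]#[O+])<-[C-]#[O+]`

On either side of this step the bromophenyl group, the thioether and the indole ring stay untouched, and Mn3 keeps N8, P1 and P4 as its donor atoms. The step is drawn here: `Brc1cccc(CSC[C:2](c2c[nH]c3ccccc23)=[O:6])c1.[MnH:3]<-1<-2(<-[NH:8](CC[P:1]2(C)C)CC[P:4]1(C)C)(<-[C-]#[O+])<-[C-]#[O+]>>[Mn+:3]<-1<-2(<-[C-]#[O+])(<-[P:4](C)(CC[NH:8]2CC[P:1]1(C)C)C)<-[C-]#[O+].Brc1cccc(CSC[C@H:2](c2c[nH]c3ccccc23)[O-:6])c1`

The step is a hydride transfer from manganese to a carbonyl carbon, which gives an ion pair. In the drawing, C2 is a ketone carbon that carries O6 and the indole ring, along with a methylene leading to the thioether. Behind both geometries and energies stands OrbMol v2, a neural network potential. Reading the metal first, the ligands of Mn3 at the start include two carbon monoxide ligands and an amine pincer with two dimethylphosphino arms. H3 sits on Mn3 and H8 sits on N8. The complex was treated as a singlet throughout. By the drawing, C2-H3 forms while Mn3-H3 breaks. In the end drawing, C2 has become a stereocentre, Mn3 bears a positive charge and O6 a negative one.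

The drawing leaves some questions open. How far has H3 travelled from Mn3 towards C2 at the top? Has O6 already reached H8 by then? Does H3 part from Mn3 entirely at the finish?

At the start the two drawn molecules lie together as one complex. No bond lengths are given for the start and the end, as too few were checked. Turning to the saddle point, C2-H3 is 1.63 Å at the top, and Mn3-H3 stands at 1.74 Å at the top. O6···H8 is 1.71 Å at the top, while N8-H8 is 1.03 Å at the top. O6-C2 is 1.25 Å at the top. The pincer holds its place around the metal: at the top Mn3-N8 reads 2.13 Å. At the top Mn3-P4 comes to 2.26 Å, and Mn3-P1 stands at 2.25 Å at the top. The step ends at an ion pair, in which O6 is held by H8 on N8, and it is not drawn, but at the end H3 is still held by Mn3 as well.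

OrbMol v2 imitates ωB97M-V/def2-TZVPD, and a small network taught at that level on like steps corrected its electronic energies. The electronic energies hold no zero-point energy, and a hydrogen moves in this step. The measure is gas-phase electronic energy, from the first minimum. The hydrogen transfer requires a climb of 8.4 kcal/mol to the saddle point. Only one starting arrangement and conformer of the partners was followed. Counted from the start, the final form is 3.1 kcal/mol higher, which leaves 5.3 kcal/mol for the reverse step. The remaining steps of the cycle were not calculated.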